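Look at the board with me, everyone: `[CH2:8]=[NH+:3][CH2-:5].C/[CH:1]=[CH:9]/C1CCC1>>C[C@@H:1]1[CH2:8][NH:3][CH2:5][C@H:9]1C1CCC1`. On seeing these structures the forecaster thought that the methylene ends C5 and C8 would be equivalent. The forecaster reasoned that nothing in the dipole would bias which end reaches which alkene carbon.

As drawn, from left to right, this step is a 1,3-dipolar cycloaddition of an azomethine ylide to an alkene. Partner A is `[CH2:8]=[NH+:3][CH2-:5]`, which bears N3, C5 and C8, and partner B is `C/[CH:1]=[CH:9]/C1CCC1`, which bears C1 and C9.

What can you read off the drawing? N3 sits between C5 and C8 and bears the formal positive charge, while C5 bears the formal negative charge. C1 carries a methyl group, and C9 carries a cyclobutyl group. C8 must bond to C1 and C5 must bond to C9, so two bonds form and a five-membered ring closes around the nitrogen. C8-N3 drops to a single bond, and C1-C9 drops to a single bond. We follow the exo path.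

Now put yourself in the forecaster's place, with no numbers in hand. What would separate the two new bonds? The forecaster reasoned that any asymmetry would have to come from the alkene. The forecaster judged the cyclobutyl group on C9 to be the larger substituent, so it expected the bond to C9 to be a little longer than C8-C1 at the transition state. How long would the two bonds be? The forecaster pictured both as still well separated at the saddle point. And the barrier? The forecaster reasoned that the two alkyl groups would put it moderately above that of an alkene with no substituents. What sort of transition state would that be? The forecaster concluded that it should be early, since the ring closure should be strongly exothermic and the bonds should still be long at the saddle point.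

Now open the calculation. The optimised transition state has a single imaginary frequency of 291i cm-1. How is that motion shared out? C8-C1 makes up 51% of the stretching of the two forming bonds in the imaginary mode, and C5-C9 makes up 49% of the stretching of the two forming bonds in the imaginary mode.

So to the distances. Start with the bond between C8 and C1, where the saddle point has a C8-C1 distance of 2.49 Å at the transition state. The forecast of 2.22 Å for C8-C1 is 0.27 Å shorter than the calculated value. The remaining new bond comes in at a C5-C9 distance of 2.46 Å. The forecast of 2.30 Å for C5-C9 is 0.16 Å shorter than the calculated value. For scale, the path closes with a C8-C1 distance of 1.55 Å at the product end of the path and a C5-C9 distance of 1.56 Å.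

What about the bonding itself? Here you need one convention: by bond order is meant the Wiberg bond order in the IAO basis, by charge the IAO charge, at B3LYP-D3(BJ)/def2-SVP. The bond order of C8-C1 at the transition state, 0.25, and that of C5-C9, 0.25, are about the same. Inside the partners the calculation has a bond order of 1.34 for C8-N3 at the transition state, a bond order of 1.34 for N3-C5 and a bond order of 1.64 for C1-C9. Is charge moving between the two? Partner A has given up 0.11 e of charge at the transition state, and partner B has taken up 0.11 e of charge at the transition state. Now look at the frontier orbitals: the gap from the HOMO of partner A to the LUMO of partner B at B3LYP-D3(BJ)/def2-SVP, 4.8 eV, is smaller than the gap from the HOMO of partner B to the LUMO of partner A at B3LYP-D3(BJ)/def2-SVP, 6.6 eV.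

How do the new bonds move along the path? Along the path the bonds change in one stage, and along the path C5-C9 and C8-C1 change together. How far have they come at the saddle point? On average the two forming bonds stand at 24% of their change in bond order at the transition state, and at the transition state, C5-C9 and C8-C1 are about equally far along. The blind forecast that the transition state would be early holds: this is an early transition state.

That leaves the energy. Energies are given in electronic energy at M06-2X/def2-TZVP//B3LYP-D3(BJ)/def2-SVP in the gas phase and a barrier is counted from the complex of the two partners, unless something else is named. Over the whole step you get a -64.0 kcal/mol reaction energy at M06-2X/def2-TZVP//B3LYP-D3(BJ)/def2-SVP in the gas phase, in electronic energy, between the minima at the two ends of the path. How high is the climb to the saddle point? On the geometries optimised at B3LYP-D3(BJ)/def2-SVP, the saddle point's and those of the minima on both sides, the barrier in electronic energy above the complex of the two partners in the gas phase comes to 4.4 kcal/mol at B3LYP-D3(BJ)/def2-SVP, 3.9 kcal/mol at PBE0-D3(BJ)/def2-TZVP, 6.3 kcal/mol at ωB97X-D/6-311+G(d,p), 5.6 kcal/mol at ωB97X-D/def2-SVP and 5.9 kcal/mol at M06-2X/def2-TZVP. The blind forecast of 11.0 kcal/mol for the barrier in electronic energy above the complex of the two partners at M06-2X/def2-TZVP//B3LYP-D3(BJ)/def2-SVP in the gas phase lies 5.1 kcal/mol over the calculated value.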